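Student: How high is the barrier of this step, and how much does the answer depend on the calculation?

Tutor: Start with the groups that sit on the reacting atoms in the drawn reaction, `CC(=O)[N-:6][N+:2](C)=[CH2:3].COC(=O)[CH:9]=[CH2:7]>>COC(=O)[C@H:9]1[CH2:3][N:2](C)[N:6](C(C)=O)[CH2:7]1`. The step drawn here, read from left to right, is a 1,3-dipolar cycloaddition of an azomethine imine to an alkene.

In the azomethine imine, N6 carries a formal negative charge and an acetyl group, and it is bonded to N2. N2 carries a formal positive charge and a methyl group, and it is double-bonded to C3, a methylene end with two hydrogens. The chain of three atoms therefore runs from N6 through N2 to C3, and its two ends are the atoms that react. The alkene is methyl acrylate. Its double bond joins C9 and C7: C9 bears one hydrogen and the methyl ester group, attached through the carbonyl carbon of the ester, while C7 is a methylene end.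

Two bonds form in this step. C3-C9 forms, joining the methylene end of the azomethine imine to the ester-bearing carbon of the alkene. N6-C7 forms, joining the acetyl-bearing nitrogen to the methylene end of the alkene. C3-N2 drops to a single bond, and C9-C7 drops to a single bond. The transition state of this step has the shape endo, with the ester carbonyl group s-cis to the C9-C7 double bond.

The product holds a new five-membered ring of two neighbouring nitrogens and three carbons. Neither nitrogen carries a formal charge any more, and C9 is now a stereocentre bearing the ester group and one hydrogen.

Geometries from B3LYP-D3(BJ)/def2-SVP; on them electronic energies in the gas phase, barriers from the complex of the two partners. Counted from the separated molecules this step's barrier at B3LYP-D3(BJ)/def2-SVP is negative, -1.4 kcal/mol: the two first bind to a complex 5.0 kcal/mol below them, and the saddle point still lies below where they started; so the barriers here count from that complex. One caution: in a basis of this size each partner borrows the other's basis functions once the two are close, which lowers the complex and the transition state by a few kcal/mol against the separated molecules (basis-set superposition). This step's barrier is 3.6 kcal/mol at B3LYP-D3(BJ)/def2-SVP and 6.3 kcal/mol at ωB97M-V/def2-TZVP: it moves by +2.7 kcal/mol. The class's own record, 133 steps computed alike: a median move of +3.7 kcal/mol, eight of ten from +2.5 kcal/mol to +4.4 kcal/mol: this step lies inside that span. A next step of this class computed alike: its barrier at B3LYP-D3(BJ)/def2-SVP plus the class's median, give or take 1.2 kcal/mol, is what to expect at ωB97M-V/def2-TZVP: it held in eight of ten or more of these steps. On this step itself 3.6 kcal/mol with the median added gives 7.3 kcal/mol, 1.0 kcal/mol from the 6.3 kcal/mol at ωB97M-V/def2-TZVP: within that allowance; without the median added the miss is 2.7 kcal/mol; this step is itself among the 133 steps counted.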